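`FC(F)(F)[C:4]#[N+:3][O-:1].C[C:7](C)=[N:8]C(F)(F)F>>C[C:7]1(C)[O:1][N:3]=[C:4](C(F)(F)F)[N:8]1C(F)(F)F`

`FC(F)(F)[C:4]#[N+:3][O-:1].C[C:7](C)=[N:8]CC#N>>C[C:7]1(C)[O:1][N:3]=[C:4](C(F)(F)F)[N:8]1CC#N`

The two reactions drawn here belong to one class: read from left to right, each is a 1,3-dipolar cycloaddition of a nitrile oxide to an imine.

What stays the same in both reactions is the nitrile oxide, the two methyl groups of the imine and the set of bonds that change. The nitrile oxide is a three-atom unit, with O1 on N3 and N3 on C4. It has a formal minus charge on O1, a formal plus charge on N3 and a trifluoromethyl group on C4. Its partner is an imine: C7 carries two methyl groups and is double-bonded to N8.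

Drawing the arrows, I get two new bonds. C4-N8 joins the nitrile carbon to the imine nitrogen, and O1-C7 joins the oxygen to the imine carbon. Nothing is drawn as breaking. C4-N3, a triple bond in the nitrile oxide, is a double bond in the product, and N8-C7 drops to a single bond. The formal charges on O1 and N3 are gone from the drawn product.

The one thing changed is the group on N8. The trifluoromethyl member has three fluorines on the carbon bound to N8. The cyanomethyl member has a methylene carbon on N8, and that carbon bears a cyano group. This group sits directly on a reacting atom: N8 is one end of the new bond C4-N8. The trifluoromethyl group on C4 is there in both members; the member's name refers only to the group on N8.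

Each product is a ring of five atoms, running O1, N3, C4, N8, C7 and back to O1, and it keeps the varied group on N8.

A gap is called only where it is larger than 1.0 kcal/mol; the barriers are given in electronic energy, in the gas phase; both members' barriers are counted from the separated molecules; no structure is optimised anew for either level: the geometries are those of B3LYP-D3(BJ)/def2-SVP. At M06-2X/def2-TZVP the barrier is 13.5 kcal/mol for the trifluoromethyl member and 10.3 kcal/mol for the cyanomethyl member; the cyanomethyl member's is the lower by 3.2 kcal/mol. At ωB97M-V/def2-TZVP one finds a barrier of 11.1 kcal/mol for the trifluoromethyl member and of 8.7 kcal/mol for the cyanomethyl member; the gap is 2.4 kcal/mol, and the lower barrier is the cyanomethyl member's. The trifluoromethyl member's barrier moves by -2.4 kcal/mol from M06-2X/def2-TZVP to ωB97M-V/def2-TZVP, the cyanomethyl member's by -1.6 kcal/mol; the gap between the two, counted as the cyanomethyl member's barrier less the trifluoromethyl member's, changes from -3.2 kcal/mol to -2.4 kcal/mol, by 0.8 kcal/mol. With 79 pairs of 66 reactions of this class counted, barriers move by 2.6 kcal/mol in the median, gaps by 0.7 kcal/mol, each taken without its sign; in eight of ten pairs the gap moves by 1.0 kcal/mol at most; among the 63 pairs with a called gap at M06-2X/def2-TZVP the order is the same at ωB97M-V/def2-TZVP for 55, the other way round for none and too close to call for 8; the count takes in this pair too. Where a further pair of the class comes in, the gap at M06-2X/def2-TZVP stands for the gap at ωB97M-V/def2-TZVP, give or take 1.0 kcal/mol in eight cases of ten; a single barrier is another matter: its median move, 2.6 kcal/mol, is at least twice the gap's, 0.7 kcal/mol; these numbers are on the change of level alone, not on how true either level is. This pair's gap moves by 0.8 kcal/mol, within the allowance of 1.0 kcal/mol; the order of the two holds, with the cyanomethyl member the lower at M06-2X/def2-TZVP as at ωB97M-V/def2-TZVP.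

How often such an estimate holds was counted on some computed cases of the class; for further cases it may hold less often.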